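The formyl member is drawn as `c1ccc([N+:7](=[CH2:4])[O-:2])cc1.O=C[CH:9]=[CH2:8]>>O=C[C@@H:9]1[O:2][N:7](c2ccccc2)[CH2:4][CH2:8]1`, and the nitro member as `c1ccc([N+:7](=[CH2:4])[O-:2])cc1.O=[N+]([O-])[CH:9]=[CH2:8]>>O=[N+]([O-])[C@@H:9]1[O:2][N:7](c2ccccc2)[CH2:4][CH2:8]1`. Taken from left to right as drawn, the one reaction is a 1,3-dipolar cycloaddition of a nitrone to an alkene and so is the other.

The formyl member and the nitro member hold the same nitrone on the left-hand side: C4, a methylene carbon, is double-bonded to N7, N7 bears a phenyl group and O2, and the drawing places a positive formal charge on N7 and a negative one on O2. Beside the nitrone stands an alkene, with terminal C8 double-bonded to C9. The right-hand side of each reaction holds a single molecule, built around a five-membered ring of O2, N7, C4, C8 and C9. Two bonds form, C4-C8 and O2-C9, and the left-hand side has neither of them. C4-N7 drops to a single bond, C8-C9 drops to a single bond, and the formal charges on N7 and O2 are gone. The one group that is changed is the substituent on C9: a formyl group in the formyl member, a nitro group in the nitro member. On each side this group sits on an atom whose bonds change: on the left-hand side on C9 of the double bond, on the right-hand side on C9 of the ring, where it is bonded next to O2 and C8.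

Two reaction energies within 1.0 kcal/mol of each other are too close to call; otherwise the more negative one is named as the lower; what is compared throughout is the electronic reaction energy in the gas phase; either member's reaction energy is a difference between the separate, relaxed molecules of the two sides: right-hand side less left-hand side; structures are not part of the comparison: reactants and products are those optimised at B3LYP-D3(BJ)/def2-SVP for both levels. For the reaction energy at B3LYP/def2-SVP the calculation returns -28.9 kcal/mol for the formyl member and -33.7 kcal/mol for the nitro member; the difference comes to 4.8 kcal/mol, and the lower value belongs to the nitro member. The reaction energies at B3LYP-D3(BJ)/def2-SVP are -34.4 kcal/mol (the formyl member) and -39.9 kcal/mol (the nitro member): a difference of 5.5 kcal/mol, and the nitro member lies lower. Run the nitro member's reaction forwards and the formyl member's backwards, on paper: the energy of that exchange is the nitro member's reaction energy less the formyl member's. The formyl member's reaction energy shifts by -5.5 kcal/mol between B3LYP/def2-SVP and B3LYP-D3(BJ)/def2-SVP; the nitro member's shifts by -6.2 kcal/mol; the difference reads -4.8 kcal/mol at B3LYP/def2-SVP and -5.5 kcal/mol at B3LYP-D3(BJ)/def2-SVP and so changes by 0.7 kcal/mol. In this class, where 286 pairs of 353 reactions are counted, the median shift of a reaction energy is 6.9 kcal/mol in size, the median change of a difference 0.7 kcal/mol; eight in ten differences change by 1.4 kcal/mol or less; of 188 pairs with a lower member at B3LYP/def2-SVP, that member is still the lower at B3LYP-D3(BJ)/def2-SVP in 165, the other one in 2, and the call is too close in 21; this pair is part of that count. If the pair is a new one of this class, the difference at B3LYP-D3(BJ)/def2-SVP can be put equal to the one at B3LYP/def2-SVP, a rule that is off by 1.4 kcal/mol or less eight times out of ten; of the 188 ranked pairs the ranking survives in 165; the 0.7 kcal/mol of a difference compares with 6.9 kcal/mol for a reaction energy on its own: at least double; whether either level is right in itself, these counts do not say. Held against that rule, this pair's difference changes by 0.7 kcal/mol, within the rule's 1.4 kcal/mol; and the nitro member keeps the lower reaction energy from B3LYP/def2-SVP to B3LYP-D3(BJ)/def2-SVP.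

How often such an estimate holds was counted on some computed cases of the class; for further cases it may hold less often.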